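Note to self, reading the drawing, `[N-:9]=[N+:3]=[O:6].C[C:7]#[C:5]c1ccccc1Cl>>C[c:7]1[o:6][n:3][n:9][c:5]1-c1ccccc1Cl`: in the alkyne a methyl group sits on C7 and an ortho-chlorophenyl ring on C5, with the chlorine on the ring carbon next to the one bonded to C5.

The step drawn here, read from left to right, is a 1,3-dipolar cycloaddition of nitrous oxide to an alkyne.

Nitrous oxide is drawn as an open chain of three atoms, with O6 at one end, N3 in the middle and N9 at the other end. N3 carries a formal plus charge and N9 a formal minus charge, while O6 has none. Neither end atom bears a substituent. O6-N3 and N3-N9 are both drawn as double bonds. C7-C5 is the triple bond, and each of its carbons bears one carbon group and no hydrogen. Two bonds form: O6-C7 joins the oxygen end to the methyl-bearing carbon, and N9-C5 joins the nitrogen end to the aryl-bearing carbon. These two bonds close a five-membered ring in the product, which is drawn with no formal charges. O6-N3, N3-N9 and C7-C5 are all bonds of that ring.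

A solvent model enters by single points alone, on the geometries optimised in the gas phase; the level is B3LYP-D3(BJ)/def2-SVP throughout, and the kind of energy is electronic; as its zero a barrier has the separated molecules. For this step a barrier of 25.6 kcal/mol in the gas phase stands beside one of 26.4 kcal/mol in a conductor-like polarizable continuum model of toluene: the change of medium shifts the barrier by +0.8 kcal/mol. With 99 steps of this class counted, the median of the shifts is +1.0 kcal/mol, and +0.8 kcal/mol to +1.3 kcal/mol is the span of eight in ten; this step belongs to those counted and lies at the lower edge of that span. Turning to a further step of this class, add 1.0 kcal/mol to the value in the gas phase, and the result estimates that step's barrier in the conductor-like model of toluene, plus or minus 0.3 kcal/mol, the span's greatest distance from the median; such a margin leaves the continuum model's own error aside. Taking this step as the case, 25.6 kcal/mol plus 1.0 kcal/mol is 26.6 kcal/mol; computed in the conductor-like model of toluene, the barrier is 26.4 kcal/mol, a distance of 0.2 kcal/mol, inside the margin; had nothing been added, 0.8 kcal/mol would lie between the two.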